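I start with what the drawings show. The diene is `Br[c:9]1[cH:7][cH:4][cH:8]o1`, a five-membered ring holding one oxygen. C9 carries the bromine and sits next to the ring oxygen. C8 sits on the other side of that oxygen and carries a hydrogen. C7 and C4 are the two inner carbons, each with a hydrogen. The other molecule is `C/[CH:3]=[CH:6]\C#N`. Its double bond is C6-C3. C6 carries the cyano group. C3 carries the methyl group.

Now the product, `C[C@H:3]1[C@H:8]2[CH:4]=[CH:7][C@:9](Br)(O2)[C@H:6]1C#N`. I trace the labels. C9-C6 forms. C8-C3 forms. Two bonds form, and I see none that breaks. C9-C7 drops to a single bond. C4-C8 drops to a single bond. C6-C3 drops to a single bond. C7-C4 rises to a double bond. The oxygen still joins C9 and C8, so it ends up as a bridge in a bicyclic product. The bromine and the cyano group end up on neighbouring carbons, C9 and C6.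

At the saddle point the reacting atoms form a ring of six atoms, and the approach is endo. The saddle point and the minima on both sides were optimised at B3LYP-D3(BJ)/def2-SVP. All other levels are single points on those structures.

How high is the barrier? How does the number differ when the level changes? I need a convention before any energy: barriers are counted from the separated molecules; unless something else is named they are given in electronic energy, in the gas phase, at B3LYP-D3(BJ)/def2-SVP.

I take the shifts before the barriers, one level at a time. I keep the small basis set and change to the next name: set against B3LYP-D3(BJ)/def2-SVP, PBE0-D3(BJ)/def2-SVP//B3LYP-D3(BJ)/def2-SVP lowers the barrier, counted from the separated molecules, by 3.4 kcal/mol, both in electronic energy in the gas phase. Next I take its partner with the other basis set: set against B3LYP-D3(BJ)/def2-SVP, PBE0-D3(BJ)/def2-TZVP//B3LYP-D3(BJ)/def2-SVP moves the barrier, counted from the separated molecules, by 0.6 kcal/mol, which counts as about the same, both in electronic energy in the gas phase. On to the third name: set against B3LYP-D3(BJ)/def2-SVP, ωB97X-D/def2-SVP//B3LYP-D3(BJ)/def2-SVP raises the barrier, counted from the separated molecules, by 2.3 kcal/mol, both in electronic energy in the gas phase. One level remains: set against B3LYP-D3(BJ)/def2-SVP, ωB97M-V/def2-TZVP//B3LYP-D3(BJ)/def2-SVP raises the barrier, counted from the separated molecules, by 3.4 kcal/mol, both in electronic energy in the gas phase.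

Now the barriers themselves. For the geometry's own level I note a barrier of 17.1 kcal/mol in electronic energy above the separated molecules at B3LYP-D3(BJ)/def2-SVP in the gas phase. Then comes a barrier of 13.8 kcal/mol in electronic energy above the separated molecules at PBE0-D3(BJ)/def2-SVP//B3LYP-D3(BJ)/def2-SVP in the gas phase. Its partner shows a barrier of 16.5 kcal/mol in electronic energy above the separated molecules at PBE0-D3(BJ)/def2-TZVP//B3LYP-D3(BJ)/def2-SVP in the gas phase. The third name has a barrier of 19.5 kcal/mol in electronic energy above the separated molecules at ωB97X-D/def2-SVP//B3LYP-D3(BJ)/def2-SVP in the gas phase. The remaining single point yields a barrier of 20.5 kcal/mol in electronic energy above the separated molecules at ωB97M-V/def2-TZVP//B3LYP-D3(BJ)/def2-SVP in the gas phase.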